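Which end of this alkyne bonds to which end of its partner, you ask, and what does each choice come to?

Let us start with the drawing and take it slowly. The first partner is `Cl[C:9]#[N+:3][N-:1]c1ccccc1`. Its two ends are C9 and N1, with N3 in the middle. C9 carries a chlorine atom, and N1 carries a phenyl ring. The formal charges sit on N3, positive, and on N1, negative. The second partner is `COCC[C:5]#[CH:7]`. Its triple bond runs between C5 and C7. C5 carries a two-carbon chain ending in a methoxy group, and C7 carries a hydrogen.

Now look at what has to happen. Each end of the first partner must find one carbon of the triple bond, and there are two ways of pairing them. In one pairing, drawn as `Cl[C:9]#[N+:3][N-:1]c1ccccc1.COCC[C:5]#[CH:7]>>COCC[c:5]1[c:9](Cl)[n:3][n:1](-c2ccccc2)[cH:7]1`, the bonds C9-C5 and N1-C7 form. C5 then stands next to the chlorine-bearing carbon, and the product is `COCCc1cn(-c2ccccc2)nc1Cl`. This is the substituted carbon at carbon path. In the other pairing, drawn as `Cl[C:9]#[N+:3][N-:1]c1ccccc1.COCC[C:5]#[CH:7]>>COCC[c:5]1[n:1](-c2ccccc2)[n:3][c:9](Cl)[cH:7]1`, the bonds C9-C7 and N1-C5 form. C5 then stands next to the phenyl-bearing nitrogen, and the product is `COCCc1cc(Cl)nn1-c1ccccc1`. This is the substituted carbon at nitrogen path. Both products have the same three substituents on a five-membered ring, and only their positions differ.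

Here is what a forecaster working from the structures alone expected. The forecaster reasoned that the dipole would give up electrons from an orbital with its largest lobe on C9. The forecaster thought that the lone pair on N1 would be spread into the phenyl ring. The forecaster reasoned that the accepting orbital of the alkyne would have its larger lobe on C7. The forecaster expected that the best orbital match would pair C9 with C7 and N1 with C5. The chain would have to approach the phenyl-bearing nitrogen on that path, but the forecaster judged that the electronic preference would outweigh this penalty. The forecaster expected that the substituted carbon at nitrogen path would have the lower barrier, and that the gap between the two barriers would be moderate.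

The setting, unless another is named: electronic energy, ωB97M-V/def2-TZVP//B3LYP-D3(BJ)/def2-SVP, the gas phase, with a barrier measured from the separated molecules. The blind forecast that the substituted carbon at nitrogen path would have the lower barrier holds: the barrier in electronic energy above the separated molecules at ωB97M-V/def2-TZVP//B3LYP-D3(BJ)/def2-SVP in the gas phase on the substituted carbon at nitrogen path, 5.2 kcal/mol, is lower than that on the substituted carbon at carbon path, 7.7 kcal/mol. On the size of the gap, the blind forecast of 2.5 kcal/mol for the gap by which the substituted carbon at nitrogen path would lie below the other, both barriers taken in electronic energy above the separated molecules at ωB97M-V/def2-TZVP//B3LYP-D3(BJ)/def2-SVP in the gas phase, came out exactly right, which counts as a hit.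

Now to the saddle points themselves, where the reacting atoms form a ring of five atoms on each path. The saddle point of the pairing that joins C9 to C5 shows lengths of 2.37 Å for C9-C5 and 2.49 Å for N1-C7 at the transition state of the substituted carbon at carbon path. Turning to the pairing that joins C9 to C7, the optimised structure has lengths of 2.32 Å for C9-C7 and 2.67 Å for N1-C5 at the transition state of the substituted carbon at nitrogen path.

What does all this give for the two paths? The substituted carbon at nitrogen path is favoured over the substituted carbon at carbon path, of the paths computed. In numbers, the barrier in electronic energy above the separated molecules at ωB97M-V/def2-TZVP//B3LYP-D3(BJ)/def2-SVP in the gas phase of the substituted carbon at nitrogen path lies 2.5 kcal/mol below that of the substituted carbon at carbon path.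

What sets the two saddle points apart? Begin with how far the bonds have come. By bond order is meant the Wiberg bond order in the IAO basis, at B3LYP-D3(BJ)/def2-SVP. The transition state is early in both paths, and the mean share of their change in bond order that the two forming bonds have made at the transition state of the substituted carbon at carbon path, 14%, and that at the transition state of the substituted carbon at nitrogen path, 13%, are about the same.

Next comes the balance between the two forming bonds on each path. The synchronicity at the transition state of the substituted carbon at carbon path, 0.91, is larger than that at the transition state of the substituted carbon at nitrogen path, 0.75. At the transition state of the substituted carbon at carbon path, C9-C5 and N1-C7 are about equally far along.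

And the products themselves? The reaction energy in electronic energy between the separate, relaxed molecules of the two sides at ωB97M-V/def2-TZVP//B3LYP-D3(BJ)/def2-SVP in the gas phase on the substituted carbon at carbon path, -114.9 kcal/mol, is higher than that on the substituted carbon at nitrogen path, -116.9 kcal/mol.

The two barriers can also be taken at the level of the geometries themselves: the barrier in electronic energy above the separated molecules at B3LYP-D3(BJ)/def2-SVP in the gas phase on the substituted carbon at nitrogen path, 0.7 kcal/mol, is lower than that on the substituted carbon at carbon path, 3.3 kcal/mol.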